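Let us put the step up on the board and read it: `[CH:7](=[CH:9]\C(=O)c1ccc[nH]1)/c1cc(ccc1)C(F)(F)F.[CH:4]1[CH:2]=[CH:1]C[CH:5]=1.c1c(cccc1)Nc1c(Nc2ccccc2)c(=O)c1=O>>[CH:4]1[C@H:5]2[C@@H:9]([C@H:7]([C@H:1](C2)[CH:2]=1)c1cc(C(F)(F)F)ccc1)C(=O)c1ccc[nH]1.c1(Nc2c(c(c2=O)=O)Nc2ccccc2)ccccc1`. On the alkene of the substrate, C9 carries the carbonyl group, and that carbonyl carbon also bears a pyrrole ring, joined through the carbon next to the ring nitrogen. C7, the other alkene carbon, carries a benzene ring with a trifluoromethyl group in the meta position. In the cyclopentadiene, C1 and C5 are the outer carbons of the diene. C1-C2 and C4-C5 are its double bonds, C2-C4 joins them, and a methylene group closes the ring between C1 and C5. The diphenylsquaramide, with its four-membered ring, two carbonyl groups and two phenylamino groups, is drawn identically on both sides of the arrow.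

The reaction is a Diels-Alder reaction of an unsaturated carbonyl compound with a squaramide beside it.

Now the bonds, as we read them from the drawing. C7-C1 forms, and C9-C5 forms. C9-C7 falls to a single bond. C1-C2 and C4-C5 each drop to a single bond, and C2-C4 rises to a double bond. The drawn product holds a new six-membered ring with the methylene group as a bridge.

C7 and C9 carry different groups, and that puts a question on the board: do the two new bonds differ at the transition state? C7-C1 at the transition state, 2.13 Å, is shorter than C9-C5, 2.31 Å. Beside that picture we set the product, with a C7-C1 length of 1.57 Å at the product end of the path and C9-C5 measuring 1.58 Å at the path's product end.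

What about the character of each changing bond at the saddle point? Wiberg bond orders were taken from GFN2-xTB. The two new bonds show a C7-C1 bond order of 0.35 at the saddle and a C9-C5 bond order of 0.25. The alkene bond of the substrate shows a C9-C7 bond order of 1.41. Across the diene we read a C1-C2 bond order of 1.44, a C2-C4 bond order of 1.39 and a C4-C5 bond order of 1.50.

Only now do we ask about energy. How high is this saddle point, and where does the product side lie?

Barriers are counted from the minimum at the start of the path, as gas-phase electronic energy; at the reactant end the molecules form one complex. Behind both geometries and energies stands a neural network potential named OrbMol v2. The potential stands in for ωB97M-V/def2-TZVPD. Energies and geometries both carry a correction from a small network taught on similar steps at the potential's target DFT level. For this step the computation finds a 16.7 kcal/mol barrier. On the product side we have an energy change of -21.4 kcal/mol from start to end of the path, where the products lie together as one complex. A single arrangement and conformer of the partners was followed, and a lower one is not ruled out. Not drawn is a hydrogen bond at all three points, from a hydrogen on nitrogen of the diphenylsquaramide to a carbonyl oxygen (two bonds from C9). The carbonyl group on the alkene lies away from the diene (exo), and the other approach is not told here.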